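`O=C[C@H:1]1[CH2:5][c:3]2cccc[c:4]21`

Bonds to make and break, by label: C1-C5, C1-C4 and C3-C5, in `O=C[C@H:1]1[CH2:5][c:3]2cccc[c:4]21>>O=C/[CH:1]=[c:4]1/cccc[c:3]1=[CH2:5]`. The step drawn here, read from left to right, is an electrocyclic ring opening of a cyclobutene.

The reactant, then. It is a benzene ring with a four-membered ring fused onto one edge, and the two rings share C3 and C4. The other two corners of the small ring are C1 and C5. C5 is a plain methylene carbon with two hydrogens, bonded to C3 and to C1. C1 is the substituted corner: it is bonded to C4 and C5, and it carries one hydrogen and a formyl group. It is the one stereocentre in the molecule, drawn with a defined configuration. The formyl carbon and its oxygen have no labels, and the carbon-oxygen double bond is the same on both sides of the arrow. The four remaining benzene carbons stand outside the small ring and carry one hydrogen each. Atom count for both sides: nine carbons, one oxygen, eight hydrogens, and every hydrogen stays on its carbon.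

The changes: C1-C5 breaks, and it is the one bond lost. No pair of atoms that was unbonded in the reactant ends up bonded. C1-C4 rises to a double bond, and C3-C5 rises to a double bond.

New in the product: the four-membered ring is gone, and the six-membered ring is the one ring left, with two exocyclic double bonds on neighbouring ring carbons. C1 now bears one hydrogen, the formyl group and a double bond to C4, and its stereocentre is gone. C5 is now a terminal methylene end, double-bonded to C3.

B3LYP-D3(BJ)/def2-SVP for energies, geometries and harmonic frequencies alike, an ideal gas at 298.15 K and 1 atm; in this class one molecule passes through the saddle point, and barriers count from the reactant at its lowest located minimum. A Gibbs free energy of activation adds to the electronic barrier the changes in zero-point energy, thermal enthalpy and, times minus the temperature, entropy. The barrier goes from 31.8 kcal/mol in electronic energy to 30.7 kcal/mol in free energy: by -1.1 kcal/mol. 208 reactions counted for the class: a median correction of -1.8 kcal/mol, four in five between -2.5 kcal/mol and -1.3 kcal/mol; here it lies over that range. Among these reactions a correction of -1.8 kcal/mol brought the electronic barrier to the one in free energy, within a margin of 0.7 kcal/mol, in at least four cases in five. Here: 31.8 kcal/mol less 1.8 kcal/mol leaves 30.0 kcal/mol, against 30.7 kcal/mol computed: 0.7 kcal/mol apart, inside the margin; the margin is the longer of that range's two sides from the median, so a reaction beyond the end nearer the median can still lie inside it.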